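The ring of atoms in which the bonds change, in `CC/[CH:4]=[CH:2]/[C:6](C)=[CH2:7].N#C[C:1]#[CH:8]>>CC[C@@H:4]1[CH:2]=[C:6](C)[CH2:7][C:1](C#N)=[CH:8]1`, has six members: four carbons of the diene and two of the alkyne. The diene is an open chain: C7 is a bare methylene end, C6 beside it carries a methyl group, C2 carries one hydrogen, and C4 at the far end carries an ethyl group, drawn trans to C6 across its double bond. The other partner is cyanoacetylene, a carbon-carbon triple bond with a cyano group on C1 and a hydrogen on C8. Two bonds form: C7-C1 forms between the methylene end and the carbon with the cyano group, and C4-C8 forms between the carbon with the ethyl group and the alkyne carbon with the hydrogen. C7-C6 drops to a single bond, C2-C4 drops to a single bond, C6-C2 rises to a double bond, and the triple bond C1-C8 drops to a double bond. Nothing breaks completely. What is new in the product is a ring of six carbons with two double bonds; C7 is now a ring methylene, and C4 is a stereocentre bearing the ethyl group and one hydrogen.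

Of this reaction's class 36 reactions are computed by us and summarised on a card (the numbers of one class's reactions, counted together); each is, as drawn, a Diels-Alder reaction with an alkyne as the dienophile; these reactions all pair cyanoacetylene or dicyanoacetylene with a cyclopentadiene or a furan that bears one group, or with a 1,3-butadiene that bears one or two groups; in all they have 10 to 11 non-hydrogen atoms. Measured from the separated molecules, every barrier here is an electronic energy at ωB97M-V/def2-TZVP//B3LYP-D3(BJ)/def2-SVP in the gas phase. From 15.7 kcal/mol to 22.2 kcal/mol run the middle eight tenths of the card's barriers; the median of all is 17.5 kcal/mol. For a member left out, the estimate by the others' median lies 2.0 kcal/mol from its calculated barrier on the mean; it comes within two kcal/mol for 64% of the members. Left out in its turn, this reaction is given 17.4 kcal/mol. Computed for this reaction itself, the barrier is 19.4 kcal/mol. This reaction's barrier falls inside the span of eight of ten of the card's barriers. The estimate missed by 2.0 kcal/mol, too low; that is about as large as the card's mean error of 2.0 kcal/mol. The two forming bonds go by length on the card: the shorter of each reaction with the shorter ones, the longer with the longer; at the saddle point, in eight of ten of the card's reactions the shorter forming bond (C4-C8 here) measures between 1.97 Å and 2.21 Å; the card's estimate is 2.07 Å, the calculated length 2.15 Å; in eight of ten of the card's reactions the longer forming bond (C7-C1 here) measures between 2.37 Å and 2.76 Å; the card's estimate is 2.52 Å, the calculated length 2.45 Å.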